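Bonds to make and break, all readable from the labels in this scheme: `[CH3:1][OH:7].C/[N:2]=[CH:4]/c1ccc(Cl)cc1>>[CH2:1]=[O:7].C[NH:2][CH2:4]c1ccc(Cl)cc1`.

As drawn, from left to right, this step is an uncatalysed transfer of two hydrogens from an alcohol to an imine.

New bonds: H1-C4 and H7-N2. Broken bonds: H1-C1 and O7-H7. Two other bonds keep their atoms and change order: C1-O7 rises to a double bond, and C4-N2 drops to a single bond.

Left-hand side, the alcohol. This is methanol, `[CH3:1][OH:7]`. C1 carries three hydrogens, H1 among them, and a single bond to O7. O7 carries H7. The two hydrogens on the move start on neighbouring atoms, linked through C1-O7.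

Now the imine, `C/[N:2]=[CH:4]/c1ccc(Cl)cc1`. N2 carries a methyl group and a double bond to C4, and it has no hydrogen yet. C4 carries one hydrogen and a benzene ring. That ring is six-membered, with a chlorine para to the ring carbon bonded to C4. The methyl group, the ring and the chlorine stay out of the bond changes altogether, and they are simply what sits on the reacting atoms. N2 and C4 are neighbours as well, joined through C4-N2.

Pairing up the atoms: H1 passes from carbon to carbon, C1 to C4. H7 passes from oxygen to nitrogen, O7 to N2. C4 and N2, the two ends of C4-N2, each take one hydrogen.

New on the right: formaldehyde, `[CH2:1]=[O:7]`, where C1 bears two hydrogens and a double bond to O7, and the amine `C[NH:2][CH2:4]c1ccc(Cl)cc1`, where C4 bears the former H1 beside its original hydrogen and N2 bears the former H7 beside the methyl group.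

Counted from the separated molecules; in this class two molecules meet at the saddle point; all at B3LYP-D3(BJ)/def2-SVP in the gas phase, the geometries and harmonic frequencies too.

Vibrations keep half a quantum each even at absolute zero: the zero-point energy; its change on the way to the saddle point goes into the barrier.

In electronic energy 21.3 kcal/mol, with zero-point energy 20.0 kcal/mol: this reaction's correction comes to -1.3 kcal/mol.

In the 76 reactions counted for this class the median correction is -1.3 kcal/mol, four in five from -2.0 kcal/mol to -0.7 kcal/mol.

What to try on a further reaction of the class: take off 1.3 kcal/mol, allow a margin of 0.7 kcal/mol; at least four cases in five stayed inside that.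

21.3 kcal/mol less 1.3 kcal/mol leaves 20.0 kcal/mol; computed: 20.0 kcal/mol; the gap, 0.0 kcal/mol, lies inside the margin.

How often such an estimate holds was counted on some computed cases of the class; for further cases it may hold less often.

On the same geometries the more reliable ωB97M-V/def2-TZVP gives this step an electronic barrier of 31.6 kcal/mol.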